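The 3-cyanophenyl member: `N#Cc1cccc([C@H:4]2[CH:3]=[CH:5][CH2:6][O:2][S@@:9]2=O)c1>>N#Cc1cccc(/[CH:4]=[CH:3]/[CH:5]=[CH2:6])c1.O=[S:9]=[O:2]`. The methoxymethyl member: `COC[C@@H:4]1[CH:3]=[CH:5][CH2:6][O:2][S@:9]1=O>>COC/[CH:4]=[CH:3]/[CH:5]=[CH2:6].O=[S:9]=[O:2]`. Read from left to right, both reactions drawn here are of one class: each is a retro-hetero-Diels-Alder loss of sulfur dioxide from a sultine to a diene.

The two structures differ in one group, the one on C4: a 3-cyanophenyl ring in the 3-cyanophenyl member, a methoxymethyl chain in the methoxymethyl member. Both reactants share one sultine skeleton, a six-membered ring that runs through C4, C3, C5, C6, O2 and S9 and closes with the bond from S9 back to C4. In this ring C3 and C5 are joined by a double bond, and C6 is a methylene carbon bound to O2. S9 carries a further, unlabelled oxygen outside the ring, and C4 holds one hydrogen beside the varied group. In each member two bonds break, C4-S9 and C6-O2, and none forms. C4-C3 rises to a double bond, C5-C6 rises to a double bond, C3-C5 drops to a single bond, and O2-S9 rises to a double bond. The varied group sits directly on C4, an atom that loses its bond to S9. In the 3-cyanophenyl member a benzene ring carbon is bound to C4, and the cyano group stands two ring atoms away from that carbon. In the methoxymethyl member a methylene carbon is bound to C4 and carries the methoxy oxygen. The products are sulfur dioxide, built from S9, O2 and the unlabelled oxygen, and a diene on the chain C4, C3, C5, C6, with the varied group on C4, a terminal methylene at C6, and a trans double bond between C4 and C3.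

The geometries come from B3LYP-D3(BJ)/def2-SVP for both kinds of energy, the harmonic frequencies from the same level; which barrier is the lower is said only for gaps over 1.0 kcal/mol; the level B3LYP-D3(BJ)/def2-SVP and the gas phase apply to every barrier here; a barrier means, for both members, the height above the reactant at its lowest located minimum; a free energy here means 298.15 K and an ideal gas at 1 atm for every molecule. The 3-cyanophenyl member comes to a barrier of 17.8 kcal/mol in electronic energy, the methoxymethyl member to one of 20.7 kcal/mol: the two lie 2.9 kcal/mol apart, and the 3-cyanophenyl member has the lower barrier. In free energy, the 3-cyanophenyl member has a barrier of 15.9 kcal/mol and the methoxymethyl member one of 18.4 kcal/mol; between the two lies a gap of 2.5 kcal/mol, the 3-cyanophenyl member being the lower. The change from electronic energy to free energy moves the 3-cyanophenyl member's barrier by -1.9 kcal/mol and the methoxymethyl member's by -2.3 kcal/mol: the gap (the methoxymethyl member's barrier less the 3-cyanophenyl member's) goes from +2.9 kcal/mol to +2.5 kcal/mol and so moves by 0.4 kcal/mol. Among 240 counted pairs that 221 reactions of the class form, a single barrier moves by a median of 2.0 kcal/mol, the gap of a pair by a median of 0.3 kcal/mol, signs left aside; eight of ten gaps stay within 0.6 kcal/mol; of the 117 pairs whose gap is called in electronic energy, the order in free energy is the same in 109, the reverse in none and too close to call in 8; the count takes in this pair too. Where a further pair of the class comes in, the gap in free energy is estimated as the gap in electronic energy, plus or minus 0.6 kcal/mol in eight cases of ten; the barriers themselves move at least twice as far: 2.0 kcal/mol in the median against 0.3 kcal/mol; none of these numbers says how accurate the harmonic treatment is. This pair's own move of the gap, 0.4 kcal/mol, lies within the 0.6 kcal/mol that covers eight cases of ten; the 3-cyanophenyl member has the lower barrier in electronic energy and in free energy alike: the order holds.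

How often such an estimate holds was counted on some computed cases of the class; for further cases it may hold less often.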